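What can be read off the drawings before any energy is asked for? The diene `Cl[c:5]1[cH:2][cH:8][cH:4]o1` is a five-membered ring with one oxygen; C5 carries the chlorine, and C4, on the other side of the ring oxygen, carries a hydrogen. In the dienophile `O=C/[CH:1]=[CH:6]/c1ccco1` the aldehyde group sits on C1 and a furyl ring on C6. C5-C6 forms and C4-C1 forms, giving `O=C[C@@H:1]1[C@@H:6](c2ccco2)[C@:5]2(Cl)[CH:2]=[CH:8][C@H:4]1O2`, in which the oxygen bridges C4 and C5. The reacting atoms make a ring of six atoms at the transition state, which is endo, with the enal s-cis.

How high should the climb be? The forecaster reasoned that a furan diene would pay for giving up the stabilisation of its ring and for bending out of its flat shape. It thought that the chlorine and the conjugated aldehyde would help somewhat. The forecaster expected the quaternary chlorine-bearing carbon and the bicyclic frame to limit the energy won, so the reaction should release some energy.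

A number means nothing until its convention is fixed: energies are given in electronic energy at ωB97M-V/def2-TZVP//B3LYP-D3(BJ)/def2-SVP in the gas phase, unless something else is named, and a barrier is counted from the separated molecules. The saddle point then stands as a 20.9 kcal/mol barrier in electronic energy above the separated molecules at ωB97M-V/def2-TZVP//B3LYP-D3(BJ)/def2-SVP in the gas phase. On the height, the blind forecast of 24.0 kcal/mol for the barrier in electronic energy above the separated molecules at ωB97M-V/def2-TZVP//B3LYP-D3(BJ)/def2-SVP in the gas phase was 3.1 kcal/mol too high. The two sides are linked by a reaction energy in electronic energy between the separate, relaxed molecules of the two sides at ωB97M-V/def2-TZVP//B3LYP-D3(BJ)/def2-SVP in the gas phase that comes to -9.5 kcal/mol. The blind forecast of -12.0 kcal/mol for the reaction energy in electronic energy between the separate, relaxed molecules of the two sides at ωB97M-V/def2-TZVP//B3LYP-D3(BJ)/def2-SVP in the gas phase was 2.5 kcal/mol too low.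

Which kind of energy is meant? With the vibrational ground level counted in, going from electronic energy to electronic energy with zero-point energy at B3LYP-D3(BJ)/def2-SVP in the gas phase moves the barrier, counted from the separated molecules, by 0.8 kcal/mol, which counts as about the same. The enthalpy of activation is the heat content of the saddle point minus that of the starting molecules, thermal terms included. The calculation finds a 21.2 kcal/mol barrier in enthalpy above the separated molecules at ωB97M-V/def2-TZVP//B3LYP-D3(BJ)/def2-SVP in the gas phase. What does the free energy do? Here going from electronic energy to free energy (harmonic, 1 atm) at B3LYP-D3(BJ)/def2-SVP in the gas phase raises the barrier, counted from the separated molecules, by 14.4 kcal/mol, which leaves a 35.3 kcal/mol barrier in free energy (harmonic, 1 atm) above the separated molecules at ωB97M-V/def2-TZVP//B3LYP-D3(BJ)/def2-SVP in the gas phase. With the low modes treated differently one reads a 36.0 kcal/mol barrier in free energy (low modes after Grimme, 1 atm) above the separated molecules at ωB97M-V/def2-TZVP//B3LYP-D3(BJ)/def2-SVP in the gas phase. The other standard state yields a 34.1 kcal/mol barrier in free energy (low modes after Grimme, 1 M) above the separated molecules at ωB97M-V/def2-TZVP//B3LYP-D3(BJ)/def2-SVP in the gas phase.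

What does the choice of level do on the same geometries? Side by side, the barrier in electronic energy above the separated molecules in the gas phase, always with the saddle point and the minima on both sides as optimised at B3LYP-D3(BJ)/def2-SVP, comes to 18.9 kcal/mol at B3LYP-D3(BJ)/def2-SVP, 18.7 kcal/mol at B3LYP-D3(BJ)/6-31G(d), 22.0 kcal/mol at ωB97X-D/6-311+G(d,p) and 20.9 kcal/mol at ωB97M-V/def2-TZVP. And a surrounding medium? For acetonitrile, going from the gas phase to the SMD (solvation model based on density) continuum model of acetonitrile at B3LYP-D3(BJ)/def2-SVP, in electronic energy, moves the barrier, counted from the separated molecules, by 0.6 kcal/mol, which counts as about the same. For toluene, going from the gas phase to the SMD (solvation model based on density) continuum model of toluene at B3LYP-D3(BJ)/def2-SVP, in electronic energy, raises the barrier, counted from the separated molecules, by 1.1 kcal/mol.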